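The forecaster saw the drawn structures, the bonds that change, the level of theory and the medium, and it saw no number of the calculation. The step as drawn is `COC(=O)[C@:8]12C[C@H](F)[C@H:4]([CH:1]=[CH:9]1)[O:7][C:6]2=O>>COC(=O)[C:8]1=[CH:9][CH:1]=[CH:4][C@@H](F)C1.O=[C:6]=[O:7]`. The step drawn here, read from left to right, is a retro-Diels-Alder loss of carbon dioxide from the bicyclic adduct of a 2-pyrone and an alkene.

The structures can be read in order. In the reactant C8 is a quaternary ring carbon. It bears the ester group and is joined to C6, the carbonyl carbon of the lactone bridge, and to C9, one end of the double bond between C9 and C1. C6 is joined to O7, and O7 is joined to C4. C4 is bonded to C1 and to the carbon that carries the fluorine, and a methylene group links that carbon to C8. The bridge of C6 and O7 thus spans C8 and C4. Two bonds break as drawn, C8-C6 and C4-O7, and the bridge leaves as carbon dioxide. In the same step C8-C9 and C1-C4 each rise to a double bond, C9-C1 drops to a single bond, and O7-C6 rises to a double bond. The ester group stays on C8, and the fluorine stays on its saturated ring carbon.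

The forecaster reasoned that C4-O7 was the polar bond and that the allylic position of C4 should help to loosen it. The forecaster thought that the carbon-carbon bond was weaker in a strictly homolytic sense, and that the ester on C8 should assist its cleavage. It concluded that C8-C6 should be stretched further than C4-O7 at the transition state. Both bonds should be stretched beyond their equilibrium values and still not be severed. The forecaster judged the reaction to be strongly exothermic since very stable carbon dioxide and a diene conjugated with the ester would be formed. It concluded that the transition state should be central. It expected a barrier typical of thermal carbon dioxide loss from a bridged lactone.

The calculation locates a saddle point with a single imaginary frequency of 555i cm-1. This transition state is s-cis: the non-reacting carbonyl group on C8 has its oxygen on the same side of its bond to C8 as the forming double bond C8-C9.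

The carbon-carbon bond is the first distance to examine. The optimised structures have C8-C6 at 1.54 Å at the reactant end of the path and C8-C6 at 1.84 Å at the transition state. The forecast of 2.25 Å for C8-C6 was 0.41 Å too long.

The carbon-oxygen bond comes next, with C4-O7 at 1.45 Å at the reactant end of the path and C4-O7 at 2.10 Å at the transition state. The forecast of 2.10 Å for C4-O7 was exactly right, which counts as a hit. But the forecast that C8-C6 would be stretched further than C4-O7 does not hold.

Distances give one measure of the structure, and electron counts give another. The charges are IAO charges and the bond orders are of Wiberg's kind, in the IAO basis, at B3LYP-D3(BJ)/def2-SVP. How far has each bond come? The two breaking bonds show a C8-C6 bond order of 0.54 at the transition state and a C4-O7 bond order of 0.30. C8-C6 stands at 41% of its change in bond order, and C4-O7 stands at 67% of its change in bond order. On average the two breaking bonds stand at 54% of their change in bond order. The blind forecast that the transition state would be central holds: this is a central transition state.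

The path runs in one stage. At the transition state, C4-O7 is further along than C8-C6. As for the sequence, along the path C8-C6 lags behind C4-O7. The imaginary mode divides the motion in its own way: C8-C6 makes up 67% of the stretching of the two breaking bonds in the imaginary mode, and C4-O7 makes up 33% of the stretching of the two breaking bonds in the imaginary mode.

The carbon ring shows a C8-C9 bond order of 1.24 at the transition state, a C1-C4 bond order of 1.42 and a C9-C1 bond order of 1.47. The departing fragment has an O7-C6 bond order of 1.51.

The height of the climb remains. Unless something else is named, an energy here is an electronic energy at ωB97M-V/def2-TZVP on geometries from B3LYP-D3(BJ)/def2-SVP in the gas phase and a barrier is counted from the minimum at the reactant end of the path. For this step the calculation gives a 36.2 kcal/mol barrier above the minimum at the reactant end of the path, in electronic energy at ωB97M-V/def2-TZVP//B3LYP-D3(BJ)/def2-SVP in the gas phase. The blind forecast of 32.0 kcal/mol for the barrier in electronic energy above the minimum at the reactant end of the path at ωB97M-V/def2-TZVP//B3LYP-D3(BJ)/def2-SVP in the gas phase was 4.2 kcal/mol too low.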